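The bonds that have to be made and broken lie between the labelled atoms of `C[c:1]1[n:4][n:7](-c2cccc(Cl)c2)[c:8](=O)[o:9]1>>C[C:1]#[N+:4][N-:7]c1cccc(Cl)c1.O=[C:8]=[O:9]`, and the two at issue are C1-O9 and N7-C8. The step drawn here, read from left to right, is a loss of carbon dioxide from a 1,3,4-oxadiazol-2(3H)-one to a nitrile imine. On the left stands a single molecule, `C[c:1]1[n:4][n:7](-c2cccc(Cl)c2)[c:8](=O)[o:9]1`, a five-membered heterocycle. Its ring runs from C1 through N4, N7, C8 and O9 back to C1. C1 carries a methyl group, N7 carries a phenyl ring with a chlorine atom in a meta position, and C8 carries an exocyclic oxygen atom as a carbonyl group. On the right stand two molecules. One is the nitrile imine `C[C:1]#[N+:4][N-:7]c1cccc(Cl)c1`, an open chain in which C1 bears the methyl group and a triple bond to N4. N4 has the positive formal charge, and N7 has the negative formal charge and the aryl ring. The other is carbon dioxide, `O=[C:8]=[O:9]`, made up of C8, O9 and the carbonyl oxygen atom. C1-O9 breaks and N7-C8 breaks, and with them the ring is gone. No pair of atoms is newly joined on the product side. C8-O9 rises to a double bond. C8 has the two oxygen atoms as its only neighbours. By reaction energy is meant the difference between the separate, relaxed molecules of the two sides; the geometries come from B3LYP-D3(BJ)/def2-SVP and stay the same at both levels; all energies are electronic energies in the gas phase. From M06-2X/def2-TZVP to ωB97M-V/def2-TZVP this step's reaction energy goes from 45.3 kcal/mol to 48.3 kcal/mol: the reaction energy shifts by +3.0 kcal/mol. Among the 111 steps counted for this class, the same change of level shifts the reaction energy by +2.5 kcal/mol in the median, by +1.6 kcal/mol to +3.8 kcal/mol in eight of ten; among those counted, this step lies inside that span. For a further step of this class, its reaction energy at M06-2X/def2-TZVP plus 2.5 kcal/mol stands for the one at ωB97M-V/def2-TZVP, with a margin of 1.3 kcal/mol, as far as that span reaches from the median; it is the shift's spread that the margin measures: how near either level comes to the true value is another matter. On this step: 45.3 kcal/mol plus 2.5 kcal/mol gives 47.8 kcal/mol; at ωB97M-V/def2-TZVP the calculation gives 48.3 kcal/mol; the difference, 0.5 kcal/mol, is inside the margin.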